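I have this pyrone and this fluorinated alkene on the page: what changes between them, atom by atom?

Start with the groups around the reacting atoms in the drawing: `O=c1o[cH:7][cH:3][cH:5][cH:8]1.O=C[C:2](F)=[CH2:9]>>O=C[C@@:2]1(F)[C@@H:7]2OC(=O)[C@@H:8]([CH:5]=[CH:3]2)[CH2:9]1`. As drawn, from left to right, this step is a Diels-Alder reaction of a 2-pyrone with an alkene. In the pyrone ring, C7 carries one hydrogen and is bonded to the ring oxygen, and C8 carries one hydrogen and is bonded to the ring's carbonyl carbon. C3 and C5 lie between those two atoms, each with one hydrogen. In the alkene, C2 bears a fluorine and a formyl group, and C9 is a methylene end with two hydrogens. On the product side stands one bicyclic molecule. C7 and C8 are its bridgeheads, joined by three bridges of two atoms each: the ring oxygen with the carbonyl carbon, C3 with C5, and C2 with C9. Two bonds form, C8-C9 and C7-C2. C9-C2 drops to a single bond, as do C3-C7 and C8-C5, and C5-C3 rises to a double bond.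

A reaction energy is the difference between the separate, relaxed molecules of the two sides; all energies are electronic energies in the gas phase; one set of geometries, optimised at B3LYP-D3(BJ)/def2-SVP, serves both levels. This step's reaction energy reads -14.2 kcal/mol at B3LYP/def2-SVP and -22.6 kcal/mol at B3LYP-D3(BJ)/def2-SVP: a shift of -8.4 kcal/mol. For this class (317 counted steps), the median shift is -10.4 kcal/mol and eight of ten fall between -12.2 kcal/mol and -8.8 kcal/mol; this step is among those counted and lies over that span. On a further step of the class, its reaction energy at B3LYP/def2-SVP less 10.4 kcal/mol stands for the one at B3LYP-D3(BJ)/def2-SVP, usually to within 1.8 kcal/mol (how far the span above reaches from its median); such a margin covers the move from one level to the other and says nothing of the error left at the second. For this step the rule yields -14.2 kcal/mol less 10.4 kcal/mol, that is -24.6 kcal/mol, against -22.6 kcal/mol at B3LYP-D3(BJ)/def2-SVP, 2.0 kcal/mol away, outside the margin.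

How often such an estimate holds was counted on some computed cases of the class; for further cases it may hold less often.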